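The forecaster could see two drawn structures, the list of bonds that change, and the method to be used; it could see no energy, no distance and no bond order. The reactant is `C[C:4](NC[CH:8]([NH2:6])[CH:3](N)O)=[O:2]` and the product is `[H]/[N:6]=[CH:8]/CN[C:4](C)([OH:2])[CH:3](N)O`. Read side by side, the drawings show four changes among single bonds. C3, the carbon that carries an amino and a hydroxyl group, is bonded to C8 in the reactant and to C4 in the product: C3-C8 breaks and C3-C4 forms. H6 sits on N6 in the reactant and on O2 in the product: N6-H6 breaks and O2-H6 forms. C8-N6 rises to a double bond, and C4-O2 drops to a single bond. The six reacting atoms close a ring at the saddle point.

From these drawings the forecaster reasoned that cutting a carbon-carbon single bond and giving up the conjugation of the amide should be costly. It reasoned that the new imine and the shift of the hydrogen would repay only part of that cost, and that the barrier should stand above that of a plain proton shift or a polar addition. The forecaster thought that C3-C8 would have to be stretched a good deal before C3 could bond to C4. The hydrogen was expected to sit roughly between nitrogen and oxygen, which should give an O2-H6 distance between bonded and unbonded. The forecaster judged that the old carbon-carbon bond would be largely gone while the new bonds were still forming, and it concluded that the transition state should be called central.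

Now the geometry of the saddle point. The calculation gives C3-C4 at 2.16 Å and O2-H6 at 1.65 Å and C3-C8 at 2.72 Å and N6-H6 at 1.06 Å at the transition state. A word on terms: by bond order is meant the Wiberg bond order in the IAO basis, by charge the IAO charge, at B3LYP-D3(BJ)/def2-SVP on the data set's geometries. On the carbon that changes partners: C3-C8 has made 78% of its change in bond order at the transition state, and C3-C4 has made 46% of its change in bond order. On the hydrogen: N6-H6 has made 20% of its change in bond order, and O2-H6 has made 16% of its change in bond order. The two bonds drawn with a change of multiplicity come out as C8-N6 with a bond order of 1.57 and C4-O2 with a bond order of 1.38. For the whole set, on average the four forming and breaking bonds stand at 40% of their change in bond order, and the calculation gives a synchronicity of 0.63 at the transition state.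

How high does this saddle point stand? For what comes next, energies are given in electronic energy at B3LYP-D3/TZVP in the gas phase, unless something else is named, and a barrier is counted from the reactant as the data set optimised it on its own. The RGD1 data set gives the energies, at B3LYP-D3/TZVP; ours, on the set's geometries, are the bond orders and charges, at B3LYP-D3(BJ)/def2-SVP; the set assigned the saddle point to this reaction with a trained classifier, and it reports no path followed from it at a DFT level. The calculation gives a barrier of 88.7 kcal/mol in electronic energy at B3LYP-D3/TZVP in the gas phase (above the reactant as the data set optimised it on its own). Between the two sides it gives a reaction energy of 30.0 kcal/mol in electronic energy at B3LYP-D3/TZVP in the gas phase (between the molecules of the two sides, each as the data set optimised it on its own). For the way back it gives a reverse barrier of 58.7 kcal/mol in electronic energy at B3LYP-D3/TZVP in the gas phase (above the product as the data set optimised it on its own).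

That leaves the four items to be checked one by one. On the height of the saddle point: the blind forecast of 45.0 kcal/mol for the barrier in electronic energy at B3LYP-D3/TZVP in the gas phase (above the reactant as the data set optimised it on its own) lies 43.7 kcal/mol under the calculated value. On the breaking carbon-carbon bond: the blind forecast of 2.10 Å for C3-C8 at the transition state is 0.62 Å shorter than the calculated value. On the contact of the hydrogen with oxygen: the forecast of 1.30 Å for O2-H6 is 0.35 Å shorter than the calculated value. On the position of the saddle point: the blind forecast that the transition state would be central holds: the transition state is central.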